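A: Read the bonds off `N[CH:9]1[O:4][C:3](=O)N[CH2:8]1>>N[CH:9]=[O:4].O=[C:3]1N[CH2:8]1`. C8-C3 forms. C9-C8 breaks, and C3-O4 breaks as well. C9-O4 rises to a double bond.

B: Then the ring of `NC1CNC(=O)O1`, five atoms as drawn, is taken apart into two molecules?

A: Yes. C9 keeps its amino group and O4 and leaves as `NC=O`. C3 keeps its carbonyl oxygen and the ring nitrogen, picks up C8, and a ring of three atoms closes in `O=C1CN1`.

B: And the shape of the saddle point?

A: There the reacting atoms C3, O4, C9 and C8 form a ring of four atoms. The saddle point and the minima on both sides of it were optimised at B3LYP-D3(BJ)/def2-SVP; the other levels are single points on those structures.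

B: Then I have two questions. How high is the barrier of this step? And how does that number depend on the level named with it?

A: A convention before any energy: unless something else is named, an energy here is an electronic energy at B3LYP-D3(BJ)/def2-SVP in the gas phase, and a barrier is counted from the minimum at the reactant end of the path.

B: Good. Begin with the dispersion term.

A: On that point, at B3LYP-D3(BJ)/def2-SVP, in electronic energy, the D3(BJ) dispersion term moves the barrier, counted from the minimum at the reactant end of the path, by 0.4 kcal/mol, which counts as about the same.

B: Next, the level with the other functional and the other basis set.

A: For that one, in electronic energy in the gas phase, the change from B3LYP-D3(BJ)/def2-SVP to M06-2X/def2-TZVP//B3LYP-D3(BJ)/def2-SVP raises the barrier, counted from the minimum at the reactant end of the path, by 1.5 kcal/mol.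

B: Now the barriers themselves, in the same order of levels.

A: The computed values stand side by side: keeping the structures of the saddle point and of the minima on both sides as B3LYP-D3(BJ)/def2-SVP gave them, the barrier in electronic energy above the minimum at the reactant end of the path in the gas phase is 92.7 kcal/mol at B3LYP-D3(BJ)/def2-SVP, 92.3 kcal/mol at B3LYP/def2-SVP and 94.2 kcal/mol at M06-2X/def2-TZVP.

B: What about the energy between the two ends of the path?

A: The geometry's own level comes out with a reaction energy in electronic energy between the minima at the two ends of the path at B3LYP-D3(BJ)/def2-SVP in the gas phase that comes to 47.6 kcal/mol.

B: With the dispersion term left out?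

A: That single point has a reaction energy in electronic energy between the minima at the two ends of the path at B3LYP/def2-SVP//B3LYP-D3(BJ)/def2-SVP in the gas phase that comes to 45.5 kcal/mol.

B: And the third level?

A: There the calculation finds a reaction energy in electronic energy between the minima at the two ends of the path at M06-2X/def2-TZVP//B3LYP-D3(BJ)/def2-SVP in the gas phase that comes to 48.3 kcal/mol.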